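Take the substrate, `CCCc1c([O-])nc2ccc(Cl)cc2c1[S@+:7](C1CCCCC1)[O-:1]`. Its sulfur S7 carries a formal positive charge, and on it sit O1, drawn with a negative charge, a cyclohexyl ring and a fused two-ring system. That ring system holds a nitrogen, a chlorine and a second oxygen with a negative charge. The ring carbon next to the one bearing S7 holds a propyl group. The partner is the bromoethane, `C[CH2:5][Br:8]`, where C5 is a methylene carbon bearing a methyl group and Br8. The step as drawn: `CCCc1c([O-])nc2ccc(Cl)cc2c1[S@+:7](C1CCCCC1)[O-:1].C[CH2:5][Br:8]>>CCCc1c([O-])nc2ccc(Cl)cc2c1[S@+:7](C1CCCCC1)[O:1][CH2:5]C.[Br-:8]`.

What happens here is a substitution of halide by an anion. One bond forms, O1-C5, and one breaks, C5-Br8. In the product O1 is bonded to C5 and Br8 stands alone as bromide.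

The forecaster reasoned that the anionic ring should make O1 a better donor than the oxygen of a neutral sulfoxide. It reasoned that O1 would be a weaker nucleophile than a true oxyanion because alkylation would build positive charge on sulfur. The forecaster thought the ring could only partly repay that cost. It argued that charge would have to move from a spread-out organic anion onto a compact bromide. It assumed that contacts between the ethyl hydrogens and the anionic oxygens would have to be partly given up. The forecaster expected a barrier above that of a simple oxyanion displacement and below that of a neutral sulfoxide. It reasoned that the step should be uphill and the transition state somewhat late. That would leave the carbon-bromine bond clearly stretched and the forming carbon-oxygen bond clearly longer than in the product.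

OrbMol v2 (a neural network potential) gave both energies and geometries. Energies are gas-phase electronic energy, measured from the partners' complex, unless said otherwise. Wiberg bond orders and charges were computed with GFN2-xTB.

The transition state shows lengths of 1.92 Å for O1-C5 and 2.63 Å for C5-Br8 at the saddle point. The forecast of 1.97 Å for O1-C5 is 0.05 Å longer than the calculated value. The guess of 2.42 Å for C5-Br8 is 0.21 Å shorter than the calculated value. Beside these stand C5-Br8 at 1.96 Å at the reactant end and O1-C5 at 1.47 Å at the product end. The saddle point carries O1-C5 with a bond order of 0.38 at the saddle point, C5-Br8 with a bond order of 0.43 and S7-O1 with a bond order of 1.51.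

Which partner gives up electrons here? The substrate has given up charge at the saddle point, and the bromoethane has taken up charge at the saddle point.

How high is the step? The calculation arrives at a barrier of 26.6 kcal/mol. The blind forecast of 23.0 kcal/mol for the barrier lies 3.6 kcal/mol under the calculated value. The barrier is that of a single starting conformer. The potential approximates ωB97M-V in def2-TZVPD.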